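`Br/[CH:7]=[CH:4]/[CH:8]=[CH2:1].O=[N+]([O-])[C:3]#[C:5]C(F)(F)F`

Bromine sits on C7, and C7 is doubly bonded to C4. C4 is joined to C8, and C8 is doubly bonded to C1, a methylene end that carries hydrogens alone. In the partner molecule, C3 and C5 are joined by a triple bond, with a nitro group on C3 and a trifluoromethyl group on C5. Each of the two alkyne carbons therefore bears one group, and the only group on the two outer carbons of the other molecule is the bromine on C7.

Which atoms meet? The reaction as drawn is `Br/[CH:7]=[CH:4]/[CH:8]=[CH2:1].O=[N+]([O-])[C:3]#[C:5]C(F)(F)F>>O=[N+]([O-])[C:3]1=[C:5](C(F)(F)F)[C@H:7](Br)[CH:4]=[CH:8][CH2:1]1`. As drawn, from left to right, this step is a Diels-Alder reaction with an alkyne as the dienophile.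

What has to change along the way? Two bonds form, C1-C3 and C7-C5. C1-C8 drops to a single bond, and so does C4-C7. C8-C4 rises to a double bond. C3-C5, drawn triple in the alkyne, is drawn double in the product. A ring of six carbons closes, and the bromine, the nitro group and the trifluoromethyl group all stay on the carbons that carried them.

How high is the saddle point between these two ends? A height needs a convention first: unless something else is named, barriers are counted from the separated molecules and given in electronic energy, in the gas phase, at ωB97M-V/def2-TZVP//B3LYP-D3(BJ)/def2-SVP. On that footing, the calculation arrives at a barrier of 11.6 kcal/mol at ωB97M-V/def2-TZVP//B3LYP-D3(BJ)/def2-SVP in the gas phase, in electronic energy, above the separated molecules.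

Is that the only number this one saddle point can carry? Level after level on the same structures (the saddle point and the minima on both sides, from B3LYP-D3(BJ)/def2-SVP), the barrier in electronic energy above the separated molecules in the gas phase reads 5.7 kcal/mol at B3LYP-D3(BJ)/def2-SVP, 14.8 kcal/mol at B3LYP/6-31G(d), 5.2 kcal/mol at B3LYP-D3(BJ)/6-31G(d), 10.5 kcal/mol at ωB97X-D/def2-SVP and 11.6 kcal/mol at ωB97M-V/def2-TZVP.

How far does each of the other levels stand from the level that made the geometries? Take the first pairing: in electronic energy in the gas phase, the change from B3LYP-D3(BJ)/def2-SVP to B3LYP/6-31G(d)//B3LYP-D3(BJ)/def2-SVP raises the barrier, counted from the separated molecules, by 9.1 kcal/mol. In the second pairing, in electronic energy in the gas phase, the change from B3LYP-D3(BJ)/def2-SVP to B3LYP-D3(BJ)/6-31G(d)//B3LYP-D3(BJ)/def2-SVP moves the barrier, counted from the separated molecules, by 0.5 kcal/mol: the two values count as about the same. For the third, in electronic energy in the gas phase, the change from B3LYP-D3(BJ)/def2-SVP to ωB97X-D/def2-SVP//B3LYP-D3(BJ)/def2-SVP raises the barrier, counted from the separated molecules, by 4.8 kcal/mol.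

Where does the step lead once the ring has closed? The step shows a reaction energy of -82.3 kcal/mol at B3LYP-D3(BJ)/def2-SVP in the gas phase, in electronic energy, between the minima at the two ends of the path. The step also shows a reaction energy of -82.1 kcal/mol at ωB97M-V/def2-TZVP//B3LYP-D3(BJ)/def2-SVP in the gas phase, in electronic energy, between the minima at the two ends of the path.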